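Let us put the two reactants side by side and read only what is drawn. The hydrogen member is `C=[C:9]1[CH:4]=[C:1](O)O[CH2:8]1` and the methyl member is `C=[C:9]1[C:4](C)=[C:1](O)O[CH2:8]1`. In both we have a ring of five atoms: C1, C4, C9, C8 and an oxygen. C1 bears a hydroxyl group and is doubly bonded to C4. C9 bears a methylene group outside the ring. C8 is a ring methylene group bonded to C9 and to the ring oxygen. The products are `C=[C:9]=[CH:4][C@@:1]1(O)O[CH2:8]1` and `C=[C:9]=[C:4](C)[C@@:1]1(O)O[CH2:8]1`. To get from one drawing to the other, C8-C9 breaks and C8-C1 forms, which leaves a ring of three atoms. Between the same drawings C9-C4 rises to a double bond and C1-C4 drops to a single bond. The four reacting carbons form a ring of four atoms at the saddle point.

What is changed sits on C4. That atom gains no bond to C8 and gives none up. It is the neighbour of both C9 and C1, the two atoms that do.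

What would one say from the drawings alone? The forecaster reasoned that a methyl group on the middle atom of the three-carbon array should act only as a spectator. It thought that the reactant would hold this methyl group tightly between its two neighbouring groups, and that the saddle point would give it room. It also expected the methyl group to stabilise the allene of the product, and it expected a share of that benefit at the saddle point. The forecaster concluded that both effects would act in the same direction.

Now we need energies, and for those energies are given in electronic energy at B3LYP-D3/TZVP in the gas phase, unless something else is named, and a barrier is counted from the reactant as the data set optimised it on its own. The energies are the RGD1 data set's own, at B3LYP-D3/TZVP; the set assigned each saddle point to its reaction with a trained classifier and reports no path followed from any of them at a DFT level; bond orders and charges are ours, at B3LYP-D3(BJ)/def2-SVP on the data set's geometries. On the two barriers: the blind forecast that the methyl member would have the lower barrier does not hold: the barrier in electronic energy at B3LYP-D3/TZVP in the gas phase (above the reactant as the data set optimised it on its own) for the hydrogen member, 85.3 kcal/mol, is lower than that for the methyl member, 87.8 kcal/mol. On the gap between them: the blind forecast of 1.5 kcal/mol for the gap by which the methyl member would lie below the other, both barriers taken in electronic energy at B3LYP-D3/TZVP in the gas phase (above the reactant as the data set optimised it on its own), came out 4.0 kcal/mol too large. From one member to the other, the calculation gives that the barrier in electronic energy at B3LYP-D3/TZVP in the gas phase (above the reactant as the data set optimised it on its own) of the methyl member lies 2.5 kcal/mol above that of the hydrogen member.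

Where does each step come out? The calculation gives that the reaction energy in electronic energy at B3LYP-D3/TZVP in the gas phase (between the molecules of the two sides, each as the data set optimised it on its own) for the hydrogen member, 38.9 kcal/mol, is lower than that for the methyl member, 40.9 kcal/mol. At this level, and counted from the reactant, the forecaster's expectation that the methyl group would stabilise the product does not hold.

Next we look at the saddle points, and here bond orders are Wiberg bond orders in the IAO basis and charges are IAO charges, at B3LYP-D3(BJ)/def2-SVP on the data set's geometries. The varied group stands beside C9. We ask about the breaking bond C8-C9 and the forming bond C8-C1 within each member. For the hydrogen member the calculation gives that C8-C9 at the transition state of the hydrogen member, 2.44 Å, is longer than C8-C1, 1.94 Å, and C8-C9 is further along than C8-C1 at the transition state of the hydrogen member. For the methyl member it gives that C8-C1 at the transition state of the methyl member, 1.91 Å, is shorter than C8-C9, 2.36 Å, and at the transition state of the methyl member, C8-C9 is further along than C8-C1. As to position, the transition state of the hydrogen member is central, and the transition state of the methyl member is late. On the migrating carbon the calculation finds C8 with a charge of -0.22 e at the transition state of the hydrogen member and C8 with a charge of -0.20 e at the transition state of the methyl member. For the two atoms that it bridges, the two members are about the same in the charge on C9 and the charge on C1, all at the transition state.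

That brings us to the breaking bond set side by side: the calculation gives that C8-C9 at the transition state of the methyl member, 2.36 Å, is shorter than that bond at the transition state of the hydrogen member, 2.44 Å. Does this distance go along with the barrier in our pair? In this pair the lower barrier in electronic energy at B3LYP-D3/TZVP in the gas phase goes with the longer C8-C9 distance at the transition state.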